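Which bonds have to be made and which broken, by atom label, in the step `[CH2:2]=[S+:4][O-:7].C[C:6](C)=[CH:9]C(F)F>>C[C:6]1(C)[CH2:2][S:4][O:7][C@@H:9]1C(F)F`?

The step drawn here, read from left to right, is a 1,3-dipolar cycloaddition of a sulfine (a thiocarbonyl oxide) to an alkene.

C2-C6 and O7-C9 are the two bonds to be made, and both are new on the product side. C2-S4 drops to a single bond and C6-C9 drops to a single bond, and no link between two atoms is lost outright. On the left stands the sulfine `[CH2:2]=[S+:4][O-:7]`, a chain of three heavy atoms in which S4 carries the positive formal charge, O7 carries the negative one, and C2 is a methylene end with two hydrogens. Its partner `C[C:6](C)=[CH:9]C(F)F` is an alkene whose double bond joins C6 and C9. C6 bears two methyl groups, while C9 bears one hydrogen and the difluoromethyl group. On the right stands a single neutral molecule, `C[C:6]1(C)[CH2:2][S:4][O:7][C@@H:9]1C(F)F`, a saturated five-membered ring that runs from C2 through S4, O7, C9 and C6 back to C2. Its sulfur and oxygen are neighbours in the ring, and neither carries a formal charge any longer. C9 is a stereocentre, drawn with one defined configuration.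

Reaction energies are differences between the separate, relaxed molecules of the two sides; electronic energies in the gas phase are used throughout; the geometries come from B3LYP-D3(BJ)/def2-SVP and stay the same at both levels. From B3LYP-D3(BJ)/def2-SVP to B3LYP-D3(BJ)/def2-TZVP this step's reaction energy goes from -45.7 kcal/mol to -25.8 kcal/mol, a shift of +19.9 kcal/mol. Within the class, over 512 counted steps, the median shift is +18.3 kcal/mol and eight of ten fall between +17.3 kcal/mol and +19.8 kcal/mol; among those counted, this step lies over that span. Given a further step of the class, its reaction energy at B3LYP-D3(BJ)/def2-SVP plus 18.3 kcal/mol stands for the one at B3LYP-D3(BJ)/def2-TZVP, usually to within 1.5 kcal/mol, that span's farthest reach from its median; what the margin covers is the shift's spread among the counted steps, not the error of either level. Worked on this step, -45.7 kcal/mol plus 18.3 kcal/mol makes -27.4 kcal/mol; the calculation at B3LYP-D3(BJ)/def2-TZVP has -25.8 kcal/mol; the difference, 1.6 kcal/mol, is outside the margin.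

How often such an estimate holds was counted on some computed cases of the class; for further cases it may hold less often.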